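For the reaction `COc1ccccc1[C:6](=[O:7])[CH2:4][SiH:1](C)C>>COc1ccccc1[C:6]([O:7][SiH:1](C)C)=[CH2:4]`, how far along its path does the saddle point lie, and where does that place this step among the others of its class?

Si1-O7 has to be made and Si1-C4 has to be broken. These two are the bonds that appear and disappear between the drawn structures. Two further bonds change their order. C4-C6 rises to a double bond. C6-O7 drops to a single bond. As drawn, from left to right, this step is a 1,3-shift of a silyl group from carbon to oxygen.

The account begins with the reactant, `COc1ccccc1[C:6](=[O:7])[CH2:4][SiH:1](C)C`, which is a ketone and carries no formal charge. C6 is its carbonyl carbon, doubly bonded to O7. C6 has two further neighbours. One is C4, a methylene carbon with two hydrogens. The other is a carbon of an aromatic ring, and the ring carbon next to that one bears a methoxy group, so the methoxy group stands ortho to the point where the ring is joined to C6. C4 is bonded to C6 on one side and to Si1 on the other. Si1 is the silicon of a dimethylsilyl group: besides C4 it bears two methyl groups and one hydrogen.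

O7 and C4 are both bonded to C6, so the silicon moves between two atoms that flank the same carbon. The four atoms Si1, C4, C6 and O7 are the reacting atoms, and every listed bond change lies among them. The methoxy group, the aromatic ring, the two methyl groups and the hydrogen on Si1 keep their bonds in this step, and so do the two hydrogens on C4.

The product, `[CH2:4]=[C:6]([O:7][SiH:1](C)C)c1ccccc1OC`, is a silyl enol ether, also with no formal charge. C4 is now a methylene end, doubly bonded to C6. C6 still bears the ring with its ortho methoxy group, and it is singly bonded to O7. O7 links C6 to Si1, and Si1 still carries its two methyl groups and its hydrogen.

Energies are electronic, at B3LYP-D3(BJ)/def2-SVP in the gas phase, counted from the minimum at the reactant end of the path; how far a bond has come means the share made of its change in Wiberg bond order between the path's two ends. 30.4 kcal/mol is the barrier, -7.1 kcal/mol the reaction energy. At the saddle point Si1-O7 measures 1.95 Å (bond order 0.44) and Si1-C4 measures 2.24 Å (bond order 0.41). There the two forming and breaking bonds have come 55% of their way on the mean; in its class, 56 steps computed alike, the median is 54% and eight of ten lie between 52% and 55%: this step lies at the upper edge of that span, within a point of its end. Up to a reaction energy of -7.7 kcal/mol, their median, these steps make up the more downhill half, with saddle points at a median of 54%; the other half at 54%: within a point of each other: in this class the two halves do not part; this step is of the less downhill half. Beside two other classes computed alike, from the most downhill on, each with its median reaction energy and the median of how far the bonds have come at its saddle points: a Diels-Alder reaction with an alkyne as the dienophile, 78 steps: -54.9 kcal/mol, 29%; this step's class, 56 steps: -7.7 kcal/mol, 54%; a loss of carbon dioxide from a 1,3,4-oxadiazol-2(3H)-one to a nitrile imine, 44 steps: +37.1 kcal/mol, 70%. Within 2 points of the median of this step's class: there lie eight of ten or more of its steps, and so much a next step of the class has to allow for.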